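Note to self, one question for this step: what does the carbon-chlorine bond look like at the saddle point?

The step as drawn: `Fc1ccc(Sc2c(n3c(C(C)C)nnc3c[c:7]2[Cl:9])Br)c(c1)F.C[S-:5]>>[S:5]([c:7]1c(c(Br)n2c(C(C)C)nnc2c1)Sc1c(cc(F)cc1)F)C.[Cl-:9]`. The step is an attack by an anion at an aromatic carbon that carries a halogen.

The substrate is a six-membered ring fused to a five-membered ring that holds three nitrogens, and an isopropyl group sits on the five-membered ring. C7 carries Cl9. On one side of C7 is a ring carbon with a hydrogen, and on the other a ring carbon that carries a sulfur linked to a phenyl ring with two fluorines. The next ring carbon along carries bromine, and the bromine stays in the product. The methanethiolate has its negative charge on S5 as drawn. Two bonds change: C7-S5 forms and C7-Cl9 breaks, and the chlorine leaves as chloride.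

Open points: how close is S5 to C7 at the saddle point, how long is C7-Cl9 there, and which partner gives up charge?

The optimised saddle point has 2.37 Å for C7-S5 and 1.77 Å for C7-Cl9 at the transition state. For comparison, the computation returns C7-Cl9 at 1.73 Å at the path's reactant end and a C7-S5 distance of 1.77 Å at the end of the path.

Distances alone leave the bonding open. For the next numbers, bond orders (Wiberg) and charges are from GFN2-xTB. What bond orders belong to this structure? The calculation puts a bond order of 0.36 for C7-S5 in the transition structure beside a bond order of 0.93 for C7-Cl9.

Which partner gives electrons? The methanethiolate has given up charge at the saddle point, and the substrate has taken up charge at the saddle point.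

Now for how high the step is. Both geometries and energies stem from OrbMol v2 (a neural network potential). Now the energies: values are gas-phase electronic energy, measured from the two partners' complex, save where noted. This step has a barrier that comes to 11.9 kcal/mol. The path was traced from one starting conformer.

Where does it finish? Comparing the reactant and product sides gives a reaction energy of -27.1 kcal/mol between the two end minima, with the products together as one complex. The potential approximates ωB97M-V in def2-TZVPD. The energy of the saddle point was lowered by three tenths of a kcal/mol, a correction fitted to DFT on like steps.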